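The bonds at stake in `CC(C)[C:1]1=[C:3](Cl)[CH2:7][C:2](=[O:9])[CH2:4]1>>CC(C)[C:1]([C:3](Cl)=[CH2:7])=[CH2:4].[C-:2]#[O+:9]` are C7-C2 and C4-C2, and both break. As drawn, from left to right, this step is a cheletropic loss of carbon monoxide from a cyclic ketone to a diene.

Notes on the reactant, `CC(C)[C:1]1=[C:3](Cl)[CH2:7][C:2](=[O:9])[CH2:4]1`: a five-membered carbocycle with ring atoms C1, C3, C7, C2, C4 in that order. C2 is the carbonyl carbon, double-bonded to O9, and its two ring neighbours, C7 and C4, are both methylene carbons. C3-C1 is the ring double bond, with the chlorine on C3 and the isopropyl group on C1. Both bonds that break start at C2, whose one remaining partner is O9. Removing C2 opens the ring to the diene `[CH2:7]=[C:3](Cl)[C:1](=[CH2:4])C(C)C`, with C7 and C4 as its two terminal methylene carbons. There, C7-C3 rises to a double bond, C1-C4 rises to a double bond, and C3-C1 drops to a single bond. The other product, `[C-:2]#[O+:9]`, has C2 and O9 joined by a triple bond, with a formal negative charge on C2 and a formal positive charge on O9.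

One level serves throughout, B3LYP-D3(BJ)/def2-SVP, and the energies are electronic; the zero of every barrier is the reactant at its lowest located minimum; the structures are the gas-phase ones throughout, and a solvent model is laid on them in single-point calculations. This step has a barrier of 55.5 kcal/mol in the gas phase and one of 56.7 kcal/mol in a conductor-like polarizable continuum model of toluene; that makes a shift of +1.2 kcal/mol. Taking the 453 counted steps of the class together, a median shift of +1.1 kcal/mol is found, and a span of +0.6 kcal/mol to +1.4 kcal/mol for eight of ten; this step is one of the counted; it lies within that span. For a further step that belongs to this class, the estimate of the barrier in the conductor-like model of toluene is the value in the gas phase plus 1.1 kcal/mol, the margin being 0.5 kcal/mol (so far does the span reach from its median); no error of a continuum model is in that margin, only the spread of the shift. This step's barrier by the rule is 55.5 kcal/mol plus 1.1 kcal/mol, which is 56.6 kcal/mol, while the conductor-like model of toluene gives 56.7 kcal/mol, a distance of 0.1 kcal/mol, inside the margin; the barrier in the gas phase, left as it is, lies 1.2 kcal/mol from the value computed in the conductor-like model of toluene.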